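What barrier does the step `C/[N:2]=[CH:7]/[CH:1]=[C:5](/c1ccc(C#N)cc1)[CH3:4]>>C[NH:2]/[CH:7]=[CH:1]\[C:5](c1ccc(C#N)cc1)=[CH2:4]` have, and what does that barrier say for a next step of its class? H4-N2 has to form and H4-C4 has to break. The step drawn here, read from left to right, is a [1,5] sigmatropic shift of hydrogen from a methyl group, cis to the imine carbon and facing the lone pair of nitrogen, to the nitrogen of a 1-azadiene, giving a dienamine. The reactant is an open chain running N2, C7, C1, C5, C4. N2 carries a methyl group and is double-bonded to C7. C7 bears one hydrogen and a single bond to C1, and C1 bears one hydrogen and is double-bonded to C5. Beyond C1, C5 carries two groups: the methyl carbon C4, which holds H4 and two further hydrogens, and a benzene ring with a cyano group para to C5. Both molecules are neutral as drawn. In the product, N2 bears the former H4, its methyl group and C7, and C4 is a methylene end with two hydrogens. C4-C5 rises to a double bond and C1-C7 rises to a double bond; C5-C1 drops to a single bond and C7-N2 drops to a single bond. Gas phase, electronic energies, barriers from the reactant at its lowest located minimum; the geometries come from B3LYP-D3(BJ)/def2-SVP. Between B3LYP-D3(BJ)/def2-SVP and ωB97M-V/def2-TZVP this step's barrier moves by +4.2 kcal/mol: from 25.2 kcal/mol to 29.4 kcal/mol. Among the 193 steps of its class computed alike the median move is +4.1 kcal/mol; between +3.4 kcal/mol and +4.7 kcal/mol lie eight of ten: this step lies inside that span. The ωB97M-V/def2-TZVP barrier of a next step computed alike is estimated from its B3LYP-D3(BJ)/def2-SVP barrier by adding the class's median, and 0.7 kcal/mol is the allowance: eight of ten or more of the counted steps lay inside. By themselves this step's two barriers differ by 4.2 kcal/mol; adding the median gives 29.3 kcal/mol and leaves 0.1 kcal/mol: within the allowance. This step is one of the 193 steps counted.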